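In `O=[N+]([O-])/[CH:3]=[CH:9]/[CH:8]=[CH2:1].N#CCOC(=O)[CH:4]=[CH2:7]>>N#CCOC(=O)[C@H:4]1[CH2:1][CH:8]=[CH:9][C@@H:3]([N+](=O)[O-])[CH2:7]1`, the bonds to be made are C1-C4 and C3-C7, each joining a carbon of one molecule to a carbon of the other. The step drawn here, read from left to right, is a Diels-Alder reaction. On the left stands nitrobutadiene, `[CH2:1]=[CH:8]/[CH:9]=[CH:3]/[N+](=O)[O-]`, a chain of four carbons in the sequence C3, C9, C8, C1, with double bonds at C9-C3 and C1-C8. Its nitro group, with a formally positive nitrogen and a formally negative oxygen, stands on C3, and C1 is a methylene end. Beside it stands cyanomethyl acrylate, `[CH2:7]=[CH:4]C(=O)OCC#N`, whose double bond C4-C7 carries the ester group on C4 and has a methylene end at C7. The ester oxygen bears a methylene group that ends in the cyano group. On the right stands a single molecule, `N#CCOC(=O)[C@H:4]1[CH2:1][CH:8]=[CH:9][C@@H:3]([N+](=O)[O-])[CH2:7]1`, a cyclohexene with a ring of six atoms, in ring order C4, C1, C8, C9, C3 and C7. No bond is broken outright: C1-C8, C9-C3 and C4-C7 each drop to a single bond, and C8-C9 rises to a double bond. In the product, C1 and C7 are ring methylene groups. C3 bears the nitro group and C4 the ester group, with C7 between them in the ring; each of these two carbons carries one hydrogen and is drawn as a stereocentre of defined configuration. A reaction energy is the difference between the separate, relaxed molecules of the two sides; one set of geometries, optimised at B3LYP-D3(BJ)/def2-SVP, serves both levels; electronic energies in the gas phase are used throughout. From M06-2X/def2-TZVP to ωB97M-V/def2-TZVP this step's reaction energy goes from -45.0 kcal/mol to -47.2 kcal/mol; that is a shift of -2.2 kcal/mol. In this class, with 4,069 steps counted, the shift has its median at -2.7 kcal/mol; -4.1 kcal/mol to -1.8 kcal/mol holds eight of ten; among those counted, this step lies inside that span. On a further step of the class, the estimate of the reaction energy at ωB97M-V/def2-TZVP is the value at M06-2X/def2-TZVP less 2.7 kcal/mol, give or take 1.4 kcal/mol (how far that span reaches from its median); the margin tells how well the one level can stand in for the other in this class, not how accurate either is. For this step the rule yields -45.0 kcal/mol less 2.7 kcal/mol, that is -47.7 kcal/mol; at ωB97M-V/def2-TZVP the calculation gives -47.2 kcal/mol; the two values lie 0.5 kcal/mol apart, inside the margin.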